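What happens to the atoms when these two molecules meet, and how high is the barrier of this step?

Start with the drawing, `C/[CH:6]=[CH:9]\N.C[CH2:1][CH:8]=O>>C[CH:6]([CH:9](N)[CH:8]=O)[CH2:1]C`: an amino group sits on C9 and a methyl group on C6, the two ends of a carbon-carbon double bond, while C8 is an aldehyde carbon and C1 the methylene carbon bonded to it, which bears a methyl group. In this step, as in every member of its class, two carbon-carbon bonds form, a carbon-carbon bond breaks and a carbon-carbon double bond becomes a single bond; the members are steps that start from two molecules, all from a public data set and recomputed here. Membership goes by the changing bonds and by which of them share an atom, not by what else the molecules bear; the largest member has 10 non-hydrogen atoms.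

One partner, `C[CH2:1][CH:8]=O`, is propanal; the other, `C/[CH:6]=[CH:9]\N`, is an enamine, with its nitrogen directly on the double bond. Within propanal, C1-C8 breaks. C1-C6 forms, which joins the methylene carbon to the methyl-bearing end of the alkene. C8-C9 forms, which joins the aldehyde carbon to the amino-bearing end. C9-C6 drops to a single bond. At the saddle point, C1, C6, C9 and C8 form a ring of four atoms. In the product, `C[CH2:1][CH:6](C)[CH:9](N)[CH:8]=O`, C9 bears the amino group, the aldehyde group and C6, while C6 bears its methyl group, C9 and an ethyl group attached through C1.

Measured from the separated molecules, the two barriers share one level, B3LYP-D3(BJ)/def2-SVP in the gas phase, which also gave geometries and harmonic frequencies; in this class two molecules meet at the saddle point. Zero-point energy is what a molecule's vibrations keep at absolute zero; a barrier takes in its change from starting point to saddle point. This step's barrier is 63.7 kcal/mol in electronic energy and 64.9 kcal/mol with zero-point energy: a correction of +1.2 kcal/mol. 186 of this class's steps give a median correction of +0.9 kcal/mol; their middle four fifths span +0.1 kcal/mol to +1.5 kcal/mol; the step told here lies inside that range. An estimate for a further step of the class: its electronic barrier and 0.9 kcal/mol on top, give or take 0.8 kcal/mol; at least four counted steps in five bear that out. Here: 63.7 kcal/mol plus 0.9 kcal/mol makes 64.6 kcal/mol, against 64.9 kcal/mol computed: 0.3 kcal/mol apart, inside the margin.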